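Start from the drawing: `Cl[C:8]#[N+:7][O-:6].CC/[CH:5]=[CH:2]/[N+](=O)[O-]>>CC[C@@H:5]1[C:8](Cl)=[N:7][O:6][C@H:2]1[N+](=O)[O-]`. In the nitrile oxide, C8 carries the chlorine and has a triple bond to N7. N7 bears the formal plus charge, and O6, at the end of the chain, bears the formal minus. In the other molecule, C5 and C2 are the two carbons of the double bond, and each has one hydrogen. C5 carries the ethyl group. C2 carries the nitro group, attached through its nitrogen, and the oxygens of that group have no labels, so they are bystanders here.

Which ends meet? The connectivity of the product says it: C8 is bonded to C5, and O6 is bonded to C2. The carbon with the ethyl group therefore ends up next to the carbon with the chlorine, and the carbon with the nitro group ends up on the ring oxygen. Reading round the product gives C5, C8, N7, O6, C2 and back to C5, a five-membered ring. Nothing leaves: the chlorine stays on C8, the ethyl group on C5 and the nitro group on C2. The formal charges on N7 and O6 are gone in the drawn product, while the nitro group keeps its own pair. C5 and C2 are both stereocentres there, each drawn with a defined configuration. O6-N7 is drawn as a single bond on both sides.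

In the calculation, the reacting atoms form a ring of five atoms at the saddle point. How high is that saddle point?

No structure was relaxed in a solvent: each number there rests on single points at the gas-phase geometries and is set against the gas phase; energies are electronic, at B3LYP-D3(BJ)/def2-SVP, the barrier counted from the complex of the two partners; 0.5 kcal/mol or less counts as about the same. The calculation gives this step a barrier of 9.3 kcal/mol in the gas phase. The conductor-like model raises the barrier by 0.1 kcal/mol in acetonitrile and leaves it unchanged to the tenth of a kcal/mol in toluene: both count as about the same as in the gas phase. O6 goes from one neighbour to two, N7 and C2. SMD leaves the barrier unchanged to the tenth of a kcal/mol in acetonitrile and raises it by 0.3 kcal/mol in toluene: both count as about the same as in the gas phase. C8 goes from two neighbours to three, the chlorine, N7 and C5. For each solvent the two continuum models, the conductor-like one and SMD, give barriers within 0.5 kcal/mol of each other. By charge is meant the IAO charge. The labelled atoms are C8, N7 and O6 of the nitrile oxide and C5 and C2 of the alkene; C8-C5 and O6-C2 form, C8-N7 drops from a triple to a double bond, and C5-C2 drops to a single bond. The labelled atoms bear 0.21 e less charge, whatever its sign, at the transition state than at the reactant end of the path. In every 100 steps computed alike whose labelled atoms bear over 0.10 e less charge, signs aside, at the transition state, acetonitrile in the conductor-like model lowers the barrier in 31, raises it in 33 and leaves it about the same in 36: this step belongs to the 36 with about the same barrier; in SMD acetonitrile leaves this step's barrier about the same.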